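`C[N:8]=[N+:2]=[N-:7].Clc1cccc([C:3]#[CH:4])c1`

Notes to self, azide and alkyne. The ring to keep in view has five atoms: N8, N2 and N7 from the azide chain, C3 and C4 from the triple bond. The step as drawn: `C[N:8]=[N+:2]=[N-:7].Clc1cccc([C:3]#[CH:4])c1>>C[n:8]1[n:2][n:7][c:3](-c2cccc(Cl)c2)[cH:4]1`. As drawn, from left to right, this step is a 1,3-dipolar cycloaddition of an azide to an alkyne.

Reading the drawing first. In the azide, N8 carries the methyl group, N2 is the middle nitrogen with the formal plus charge, and N7 is the terminal nitrogen with the formal minus charge. Both links of the chain are drawn double. In the alkyne, C3 carries the chlorophenyl ring, C4 carries the terminal hydrogen, and C4-C3 is drawn triple. Two bonds form, N8-C4 and N7-C3. In the drawn product the methyl-bearing N8 sits next to C4, the carbon with the hydrogen, and N7 sits next to C3, the carbon with the chlorophenyl ring. N2 stays between N8 and N7, and C3 stays joined to C4, so the chain and the two carbons close into one ring. The chlorine stays on the benzene ring, outside all of these bonds.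

The drawing fixes only which atoms end up joined. Where the transition state stands, how high it is and how far the forming bonds have changed there all remain open, and they go down as questions below.

Conventions for these notes come next. Here the level is B3LYP-D3(BJ)/def2-SVP in the gas phase, energies are told in electronic energy and a barrier is measured from the complex of the two partners, save where something else is named. Also, by bond order is meant the Wiberg bond order in the IAO basis. The path has a single stage.

Now the walk from the reactant end. Where does the transition state lie? 29% of the stretch of the path in which the bonds change lies before the transition state. At that spot the atoms to read are N8, C4, N7 and C3: once 29% of the stretch of the path in which the bonds change lies behind, the electronic energy at B3LYP-D3(BJ)/def2-SVP in the gas phase has come to 19.9 kcal/mol above the complex of the two partners; N8-C4 measures 2.14 Å (bond order 0.30), N7-C3 measures 2.28 Å (0.26).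

How far have the two forming bonds come at the saddle point, counted in bond order? At the transition state the two forming bonds stand, on average, at 21% of their change in bond order; under 40% counts as early and over 60% as late, so it is early; the per cent of the stretch measures something else, the place on the way.

And how high is the climb? The calculation gives a 19.9 kcal/mol barrier at B3LYP-D3(BJ)/def2-SVP in the gas phase, in electronic energy, above the complex of the two partners, and right beside it stands a 23.8 kcal/mol barrier at ωB97M-V/def2-TZVP//B3LYP-D3(BJ)/def2-SVP in the gas phase, in electronic energy, above the complex of the two partners.

The same two pairs come up again at the next point, N8 with C4 and N7 with C3: once 75% of the stretch of the path in which the bonds change lies behind, the electronic energy at B3LYP-D3(BJ)/def2-SVP in the gas phase has come to 19.2 kcal/mol below the complex of the two partners; N8-C4 measures 1.63 Å (bond order 0.96), N7-C3 measures 1.75 Å (0.91).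

The point at 75% of that stretch is not the path's end: its energy stands 52.1 kcal/mol above the minimum at the product end of the path. For the step as a whole, the calculation has a -71.3 kcal/mol reaction energy at B3LYP-D3(BJ)/def2-SVP in the gas phase, in electronic energy, between the minima at the two ends of the path.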